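What can be read off the drawing before any number is asked for? The reactant `N[c:4]1[cH:7]o[c:8](O)[c:5]1N` is a five-membered ring of four carbons and one oxygen. C8 bears a hydroxyl group and is bonded to the ring oxygen. C7 bears a hydrogen and is bonded to the same oxygen. C4 and C5 each carry an amino group. In the product `N[C:4]1=[C:5](N)[C:8]2(O)O[CH:7]21` the bond C8-C7 forms, so C7, C8 and the oxygen make a three-membered ring, and C4, C5, C8 and C7 make a four-membered one. C8-C5 drops to a single bond. C5-C4 rises to a double bond. C4-C7 drops to a single bond. The amino groups end on the remaining double bond and the hydroxyl group on a saturated bridgehead carbon.

What would one say from these drawings alone? The forecaster reasoned that this is a four-electron ring closure forced into its disfavoured mode. It reasoned that the transition state should therefore be highly distorted and costly. The forecaster judged the product to be much higher in energy than the reactant, and it expected from this a late transition state. The amino and hydroxyl groups were expected to trim the barrier a little. The forecaster pictured a single event, and it expected no intermediate.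

To test any of this, the conventions have to be fixed: barriers are counted from the minimum at the reactant end of the path; unless something else is named they are given in electronic energy, in the gas phase, at B3LYP-D3(BJ)/def2-SVP. On the bonding measures, the bond orders are of Wiberg's kind, in the IAO basis and the charges are IAO charges.

Where do C8 and C7 stand near the start of the stretch? The calculation gives that at 4% of the stretch of the path in which the bonds change the electronic energy at B3LYP-D3(BJ)/def2-SVP in the gas phase is 74.8 kcal/mol above the minimum at the reactant end of the path, with C8-C7 at 2.08 Å (bond order 0.17).

Where is the top? According to the calculation, the transition state lies at 41% of the stretch of the path in which the bonds change. How high is it? The calculation gives a barrier of 79.6 kcal/mol in electronic energy above the minimum at the reactant end of the path at B3LYP-D3(BJ)/def2-SVP in the gas phase. A second functional on the same geometry gives a barrier of 77.1 kcal/mol in electronic energy above the minimum at the reactant end of the path at ωB97M-V/def2-TZVP//B3LYP-D3(BJ)/def2-SVP in the gas phase. On the height, the blind forecast of 68.0 kcal/mol for the barrier in electronic energy above the minimum at the reactant end of the path at B3LYP-D3(BJ)/def2-SVP in the gas phase came out 11.6 kcal/mol too low.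

How far along is the new bond around there? In the calculation C8-C7 reaches half of its change at 44% of the stretch of the path in which the bonds change. On the position, the blind forecast that the transition state would be late does not hold: judged by how far the bond changes have come, the transition state is central.

What remains to look at beyond the top is the separation of C8 and C7 and the energy that goes with it. The calculation gives that at 76% of the stretch of the path in which the bonds change the electronic energy at B3LYP-D3(BJ)/def2-SVP in the gas phase is 72.9 kcal/mol above the minimum at the reactant end of the path, with C8-C7 at 1.64 Å (bond order 0.77).

Does anything interrupt the path between its ends? On the shape, the blind forecast that the path would run in one stage holds: the path has a single stage.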